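A: The forecaster saw the two drawn structures, the list of bonds that change and the name of the method. It saw no length, no bond order, no charge and no energy from the calculation.

B: Then read me the drawings before we hear the reasoning.

A: The reactant `C1[O:6][C@H:8]2[CH2:1][C@@H]12` is a bicycle, a three-membered carbon ring fused to a four-membered ring that holds one oxygen. C8 belongs to both rings, is bonded to O6 and carries H8. C1 is the methylene carbon bonded to C8 in the all-carbon ring. The product `[CH3:1][C@@H]1[C-:8]=[O+:6]C1` keeps the four-membered ring alone. In the product C1 is a methyl group on the former bridgehead carbon.

B: Which bonds change, by label?

A: C1-C8 breaks, C8-H8 breaks and C1-H8 forms. O6-C8 rises to a double bond as drawn, with a formal minus on C8 and a formal plus on O6. At the saddle point the reacting atoms C1, C8 and H8 form a ring of three atoms.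

B: How did the forecaster reach a barrier from that?

A: The forecaster reasoned that a product with a carbene centre at C8 should lie above the reactant in energy. It thought that donation from the lone pair on O6 would ease this without removing it. The forecaster judged that the back reaction would carry a cost of its own, since the carbene would have to insert into a methyl carbon-hydrogen bond. It expected the forward barrier to be those two contributions added.

B: And the look of the transition state?

A: The forecaster argued that an uphill step should have a transition state resembling the product side, so it guessed a late one. It expected C1-C8 to be largely broken there, though not as wide as it would be in the product. The forecaster pictured H8 bridging C8 and C1, and it expected C8-H8 to be substantially stretched. The forecaster thought that O6 would help H8 leave C8, which it thought would support the late geometry. The data set of Grambow, Pattanaik and Green reports no path followed down from this saddle point; it checked that the motion of the imaginary mode fits the bonds that change. The saddle point and the energies at ωB97X-D3/def2-TZVP are the set's: electronic energies in the gas phase, each side as the set optimised it. Ours, at B3LYP-D3(BJ)/def2-SVP on the set's geometries, are the bond orders (Wiberg, IAO basis), the IAO charges and any energy named at that level. Now the geometry can be taken bond by bond.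

B: Take the ring bond. What separates C1 and C8?

A: The optimised structures show a C1-C8 distance of 1.49 Å in the reactant and a C1-C8 distance of 1.87 Å at the transition state. The forecast of 2.20 Å for C1-C8 came out 0.33 Å too long.

B: And the hydrogen that changes its carbon?

A: H8 is held with a C8-H8 distance of 1.08 Å in the reactant. At the saddle point the calculation finds a C8-H8 distance of 1.28 Å at the transition state. For this bond to hydrogen, the forecast of 1.40 Å for C8-H8 came out 0.12 Å too long, which counts as a hit.

B: How does H8 stand between its two carbons?

A: In the three-atom ring, C8-H8 at the transition state, 1.28 Å, is shorter than C1-H8, 1.36 Å. The finished methyl group has a C1-H8 distance of 1.09 Å in the product.

B: Lengths are one measure. What do the bond orders say on how far each bond has come?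

A: Bond by bond: C1-H8 has made 38% of its change in bond order at the transition state, C8-H8 has made 42% of its change in bond order, and C1-C8 has made 44% of its change in bond order. As one figure, the three forming and breaking bonds have made 41% of their change in bond order on average. The same analysis yields a synchronicity of 0.96 at the transition state. On where the saddle point stands between the two sides: the blind forecast that the transition state would be late does not hold: the transition state is central.

B: What of C8 itself and its bond to oxygen?

A: The computed charges show a charge of 0.09 e on C8 in the reactant and a charge of -0.06 e on C8 at the transition state. Next to it stands O6-C8 with a bond order of 1.09.

B: That leaves the energies. What does the step cost overall?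

A: The step has a reaction energy that comes to 26.6 kcal/mol. For the back reaction there is a reverse barrier of 29.4 kcal/mol above the product.

B: And the forward climb?

A: In the forward direction the saddle point gives a barrier above the reactant that comes to 56.0 kcal/mol. The blind forecast of 72.0 kcal/mol for the barrier came out 16.0 kcal/mol too high.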